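On one side stands the alkyne `N#Cc1cccc([C:7]#[CH:5])c1`, whose C7 carries the aryl ring, with a cyano group meta to the alkyne, and whose C5 carries a hydrogen. C7 and C5 are joined by a triple bond. On the other side stands `[N-:2]=[N+:6]=[O:4]`, where N2 bears the formal negative charge and N6, between N2 and O4, the formal positive one. The whole step is drawn as `[N-:2]=[N+:6]=[O:4].N#Cc1cccc([C:7]#[CH:5])c1>>N#Cc1cccc(-[c:7]2[o:4][n:6][n:2][cH:5]2)c1`. Across the arrow, O4-C7 forms and N2-C5 forms, while O4-N6 drops to a single bond and C5-C7 drops to a double bond. The product carries a five-membered ring of one oxygen, two nitrogens and two carbons, with the aryl group on the carbon next to oxygen.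

The step drawn here, read from left to right, is a 1,3-dipolar cycloaddition of nitrous oxide to an alkyne.

The forecaster judged nitrous oxide to be among the most reluctant dipoles. It reasoned that the frontier orbitals of this molecule would lie low and be tightly held. Bending the dipole toward the cyclic transition state was expected to cost a great deal. The forecaster thought that the cyano group would lower the alkyne orbitals a little. It expected no extra penalty from oxygen going to C7 and nitrogen to C5. The forecaster concluded that this dipole would add with difficulty. Trading two pi bonds for two sigma bonds should carry the step downhill, and the forecaster reasoned that the weak nitrogen-oxygen linkage of the new ring would offset part of that gain.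

For the figures that come next, unless something else is named, an energy here is an electronic energy at ωB97M-V/def2-TZVP on geometries from B3LYP-D3(BJ)/def2-SVP in the gas phase and a barrier is counted from the separated molecules. The calculation finds a 29.1 kcal/mol barrier in electronic energy above the separated molecules at ωB97M-V/def2-TZVP//B3LYP-D3(BJ)/def2-SVP in the gas phase. On the height of this saddle point, the blind forecast of 28.0 kcal/mol for the barrier in electronic energy above the separated molecules at ωB97M-V/def2-TZVP//B3LYP-D3(BJ)/def2-SVP in the gas phase came out 1.1 kcal/mol too low, which counts as a hit.

The same saddle point can also be quoted at other levels. One set of structures, the saddle point and the minima on both sides as optimised at B3LYP-D3(BJ)/def2-SVP, gives a barrier in electronic energy above the separated molecules in the gas phase of 23.4 kcal/mol at B3LYP-D3(BJ)/def2-SVP, 25.5 kcal/mol at B3LYP/6-31G(d), 26.7 kcal/mol at B3LYP-D3(BJ)/def2-TZVP, 32.2 kcal/mol at M06-2X/def2-TZVP and 29.1 kcal/mol at ωB97M-V/def2-TZVP. Three of these figures can then be set against the level on which the geometries were optimised. In electronic energy in the gas phase, the change from B3LYP-D3(BJ)/def2-SVP to B3LYP/6-31G(d)//B3LYP-D3(BJ)/def2-SVP raises the barrier, counted from the separated molecules, by 2.1 kcal/mol. Next, in electronic energy in the gas phase, the change from B3LYP-D3(BJ)/def2-SVP to B3LYP-D3(BJ)/def2-TZVP//B3LYP-D3(BJ)/def2-SVP raises the barrier, counted from the separated molecules, by 3.3 kcal/mol. Finally, in electronic energy in the gas phase, the change from B3LYP-D3(BJ)/def2-SVP to M06-2X/def2-TZVP//B3LYP-D3(BJ)/def2-SVP raises the barrier, counted from the separated molecules, by 8.8 kcal/mol.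

The remaining question is where the step leads. The geometry's own level finds a -41.2 kcal/mol reaction energy in electronic energy between the minima at the two ends of the path at B3LYP-D3(BJ)/def2-SVP in the gas phase. The calculation assigns a -43.0 kcal/mol reaction energy in electronic energy between the minima at the two ends of the path at ωB97M-V/def2-TZVP//B3LYP-D3(BJ)/def2-SVP in the gas phase. The step also has a -45.4 kcal/mol reaction energy in electronic energy between the separate, relaxed molecules of the two sides at ωB97M-V/def2-TZVP//B3LYP-D3(BJ)/def2-SVP in the gas phase. The blind forecast of -32.0 kcal/mol for the reaction energy in electronic energy between the separate, relaxed molecules of the two sides at ωB97M-V/def2-TZVP//B3LYP-D3(BJ)/def2-SVP in the gas phase came out 13.4 kcal/mol too high.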